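`CC(C)/[CH:7]=[S+:2]/[O-:9].CC(=O)OCC[C:4]#[CH:1]>>CC(=O)OCC[C:4]1=[CH:1][C@H:7](C(C)C)[S:2][O:9]1`

`CC(C)/[CH:7]=[S+:2]/[O-:9].CCCC[C:4]#[CH:1]>>CCCC[C:4]1=[CH:1][C@@H:7](C(C)C)[S:2][O:9]1`

The pair shown is made of two reactions of a single class: from left to right as drawn, a 1,3-dipolar cycloaddition of a sulfine (a thiocarbonyl oxide) to an alkyne each time.

Same in both: the sulfine on the left-hand side, with an isopropyl group on C7, a double bond C7-S2, and O9 on S2. S2 carries the formal plus charge, O9 the formal minus. Its partner in each case is a terminal alkyne with the triple bond C1-C4: C1 is the end carbon with its hydrogen, C4 the inner carbon with the side chain. The right-hand side of each member is one molecule, with a five-membered ring running C4, C1, C7, S2, O9 and back to C4. C7-C1 forms and O9-C4 forms. C7-S2 drops to a single bond. C1-C4 is a triple bond on the left and a double bond on the right. The formal charges on S2 and O9 are gone on the right. Now the one change. On each side, C4 carries a methylene, and that methylene carries the varied group: acetoxymethyl in the acetoxymethyl member, propyl in the propyl member. The group stands not on an atom whose bonds change but on a neighbour of one: it starts two bonds from C4, on both sides.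

Both reaction energies are defined alike: the difference between the separate, relaxed molecules of the two sides, with the left-hand side subtracted; lower means further towards the negative; at 1.0 kcal/mol or less apart, two reaction energies are too close to call; the reaction energies compared are electronic ones, for the gas phase; reactants and products keep the structures optimised at B3LYP-D3(BJ)/def2-SVP, at whichever level their energy is computed.

The acetoxymethyl member's reaction energy at B3LYP-D3(BJ)/def2-SVP amounts to -69.9 kcal/mol, the propyl member's to -68.5 kcal/mol, so that the acetoxymethyl member lies 1.4 kcal/mol lower.

The acetoxymethyl member has a reaction energy of -55.2 kcal/mol at ωB97M-V/def2-TZVP, the propyl member one of -55.2 kcal/mol: to the tenth the two values agree, too close to call.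

Subtracting the acetoxymethyl member's reaction energy from the propyl member's gives the energy of a formal exchange: the propyl member's reaction forwards, the acetoxymethyl member's backwards.

The acetoxymethyl member's reaction energy shifts by +14.7 kcal/mol between B3LYP-D3(BJ)/def2-SVP and ωB97M-V/def2-TZVP; the propyl member's shifts by +13.3 kcal/mol; the difference between the two changes by 1.4 kcal/mol, from +1.4 kcal/mol to 0.0 kcal/mol.

The count for this class covers 566 pairs built from 461 reactions: a pair's difference changes by a median of 0.6 kcal/mol, against 11.6 kcal/mol for a reaction energy alone, both as sizes; in eight pairs out of ten the change is 1.8 kcal/mol or less; of 435 pairs with a lower member at B3LYP-D3(BJ)/def2-SVP, that member is still the lower at ωB97M-V/def2-TZVP in 374, the other one in none, and the call is too close in 61; that count includes this pair.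

In the case of one more pair from this class, carry the difference at B3LYP-D3(BJ)/def2-SVP over unchanged; eight times out of ten the difference at ωB97M-V/def2-TZVP lies within 1.8 kcal/mol of that; of the 435 ranked pairs the ranking survives in 374; the 0.6 kcal/mol of a difference compares with 11.6 kcal/mol for a reaction energy on its own: at least double; whether either level is right in itself, these counts do not say.

This pair: a change of 1.4 kcal/mol in the difference, within the 1.8 kcal/mol that covers eight pairs in ten; the acetoxymethyl member lies lower at B3LYP-D3(BJ)/def2-SVP, while at ωB97M-V/def2-TZVP no lower member can be named.

How often such an estimate holds was counted on some computed cases of the class; for further cases it may hold less often.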